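`c1ccc(O/[CH:3]=[CH:7]/[O:5][CH2:2][CH:6]=[CH2:8])cc1`

The bonds that change here all lie in one ring of six atoms: C3, C7, O5, C2, C6 and C8. In the starting material, `c1ccc(O/[CH:3]=[CH:7]/[O:5][CH2:2][CH:6]=[CH2:8])cc1`, five of the six links in that ring are already there. C3 and C7 are the two carbons of a double bond that carries a phenoxy group on C3 and the allyl oxygen O5 on C7. O5 is bonded to the methylene carbon C2. C2 is bonded to C6, and C6 and C8 make up the terminal double bond. The sixth link, between C3 and C8, is missing.

The product is `c1ccc(O[C@H:3]([CH2:8][CH:6]=[CH2:2])[CH:7]=[O:5])cc1`, an aldehyde with the allyl group now on carbon. Reading one drawing against the other gives the list of changes. C3-C8 forms. O5-C2 breaks. C7-O5 rises to a double bond and becomes the aldehyde carbonyl, while C3-C7 drops to a single bond. In the allyl part, C2-C6 rises to a double bond and C6-C8 drops to a single bond, so the allyl group ends up attached through its other end. C3 becomes a stereocentre that bears the phenoxy group, the aldehyde and the new allyl chain. In the calculation the six reacting atoms take a chair shape at the transition state.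

The drawings leave several things open. Do C3-C8 and O5-C2 change together, or one after the other? Where on the way does the transition state lie? How high is the barrier?

Two conventions come before any number. On the bonds, the bond orders are of Wiberg's kind, in the IAO basis. On the energies, what follows is electronic energy at B3LYP-D3(BJ)/def2-SVP in the gas phase wherever nothing else is named, with each barrier counted from the minimum at the reactant end of the path.

Now the path can be walked from the allyl vinyl ether end. The things to watch are the gap between C3 and C8 and the carbon-oxygen bond that holds the allyl group. Close to the start, at 3% of the stretch of the path in which the bonds change the electronic energy at B3LYP-D3(BJ)/def2-SVP in the gas phase is 10.7 kcal/mol above the minimum at the reactant end of the path, with C3-C8 at 2.69 Å (bond order 0.05), O5-C2 at 1.48 Å (0.87).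

What does the sequence of the two bonds look like from there on? According to the computed bond orders, along the path C3-C8 lags behind O5-C2. For the oxygen side, O5-C2 is half changed at 36% of the stretch of the path in which the bonds change, and for the carbon side, C3-C8 is half changed at 58% of that stretch.

Where does the top of the hill lie among these marks? In the computed profile, the transition state comes at 40% of that stretch. The height at that place comes out as a 22.5 kcal/mol barrier in electronic energy above the minimum at the reactant end of the path at B3LYP-D3(BJ)/def2-SVP in the gas phase. A second energy on the same geometries gives a 29.2 kcal/mol barrier in electronic energy above the minimum at the reactant end of the path at ωB97M-V/def2-TZVP//B3LYP-D3(BJ)/def2-SVP in the gas phase.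

What remains is the aldehyde end, where the same two distances are worth a look again, along with the energy relative to the start. There, at 99% of the stretch of the path in which the bonds change the electronic energy at B3LYP-D3(BJ)/def2-SVP in the gas phase is 5.2 kcal/mol below the minimum at the reactant end of the path, with C3-C8 at 1.67 Å (bond order 0.89), O5-C2 at 2.48 Å (0.03).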